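Look at this reaction with me: `O=[C:5]1[C@@H:8]2[CH:1]=[CH:3][C@H:7]([O:4]1)[C:9](c1ccccn1)=[CH:2]2>>O=[C:5]=[O:4].c1ccc(-[c:9]2[cH:7][cH:3][cH:1][cH:8][cH:2]2)nc1`. C5 is a carbonyl carbon, joined to the bridgehead C8 and to the ring oxygen O4. O4 leads on to the other bridgehead, C7. Next to C7 stands C9, which carries the pyridyl ring and is double-bonded to C2. What links the two bridgeheads besides that lactone bridge? Two carbon bridges do: one through C2 and C9, the other through C1 and C3, with a double bond in each. C8-C5 and C7-O4 break, and the six carbons of those two bridges and the bridgeheads end up as a benzene ring.

The step drawn here, read from left to right, is a retro-Diels-Alder loss of carbon dioxide from the bicyclic adduct of a 2-pyrone and an alkyne.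

What should you expect from these structures? The forecaster reasoned that the new aromatic ring should ease the loss of the bridge. It thought the climb should sit below that of an adduct with no such ring to gain. For the overall energy the forecaster reasoned that a bicyclic ester would give way to a stable small molecule and an aromatic ring, and it expected a reaction strongly downhill.

So how high is the climb? First the convention: unless something else is named, an energy here is an electronic energy at ωB97M-V/def2-TZVP on geometries from B3LYP-D3(BJ)/def2-SVP in the gas phase, and a barrier is counted from the reactant at its lowest located minimum. The calculation finds a barrier in electronic energy above the reactant at its lowest located minimum at ωB97M-V/def2-TZVP//B3LYP-D3(BJ)/def2-SVP in the gas phase that comes to 20.6 kcal/mol. The blind forecast of 27.0 kcal/mol for the barrier in electronic energy above the reactant at its lowest located minimum at ωB97M-V/def2-TZVP//B3LYP-D3(BJ)/def2-SVP in the gas phase came out 6.4 kcal/mol too high.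

Now keep the same saddle point and change the kind of energy. The first rung of the ladder brings a barrier in electronic energy with zero-point energy above the reactant at its lowest located minimum at ωB97M-V/def2-TZVP//B3LYP-D3(BJ)/def2-SVP in the gas phase that comes to 18.8 kcal/mol. Next on the ladder comes a barrier in enthalpy above the reactant at its lowest located minimum at ωB97M-V/def2-TZVP//B3LYP-D3(BJ)/def2-SVP in the gas phase that comes to 19.0 kcal/mol.

The free energy of activation is the difference in free energy between the transition state and the reactant, the quantity that enters the rate of the step.

The harmonic treatment yields a barrier in free energy (harmonic, 1 atm) above the reactant at its lowest located minimum at ωB97M-V/def2-TZVP//B3LYP-D3(BJ)/def2-SVP in the gas phase that comes to 18.7 kcal/mol. Treating the low modes differently yields a barrier in free energy (low modes after Grimme, 1 atm) above the reactant at its lowest located minimum at ωB97M-V/def2-TZVP//B3LYP-D3(BJ)/def2-SVP in the gas phase that comes to 18.7 kcal/mol. Changing the standard state as well leaves a barrier in free energy (low modes after Grimme, 1 M) above the reactant at its lowest located minimum at ωB97M-V/def2-TZVP//B3LYP-D3(BJ)/def2-SVP in the gas phase that comes to 18.7 kcal/mol.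

What happens if you hold the geometries and change the method? On the geometries optimised at B3LYP-D3(BJ)/def2-SVP, the saddle point's and those of the minima on both sides, the barrier in electronic energy above the reactant at its lowest located minimum in the gas phase comes to 16.1 kcal/mol at B3LYP-D3(BJ)/def2-SVP, 21.0 kcal/mol at M06-2X/def2-TZVP, 19.7 kcal/mol at PBE0-D3(BJ)/def2-SVP, 19.5 kcal/mol at ωB97X-D/def2-TZVP and 20.6 kcal/mol at ωB97M-V/def2-TZVP.

Take the shifts one at a time. In electronic energy in the gas phase, the change from B3LYP-D3(BJ)/def2-SVP to M06-2X/def2-TZVP//B3LYP-D3(BJ)/def2-SVP raises the barrier, counted from the reactant at its lowest located minimum, by 4.9 kcal/mol. The next method along tells its own story: in electronic energy in the gas phase, the change from B3LYP-D3(BJ)/def2-SVP to PBE0-D3(BJ)/def2-SVP//B3LYP-D3(BJ)/def2-SVP raises the barrier, counted from the reactant at its lowest located minimum, by 3.6 kcal/mol. The third one remains: in electronic energy in the gas phase, the change from B3LYP-D3(BJ)/def2-SVP to ωB97X-D/def2-TZVP//B3LYP-D3(BJ)/def2-SVP raises the barrier, counted from the reactant at its lowest located minimum, by 3.4 kcal/mol.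

And a surrounding medium? Acetonitrile comes first, with two models: going from the gas phase to a conductor-like polarizable continuum model of acetonitrile at B3LYP-D3(BJ)/def2-SVP, in electronic energy, lowers the barrier, counted from the reactant at its lowest located minimum, by 1.2 kcal/mol, and going from the gas phase to the SMD (solvation model based on density) continuum model of acetonitrile at B3LYP-D3(BJ)/def2-SVP, in electronic energy, lowers the barrier, counted from the reactant at its lowest located minimum, by 1.2 kcal/mol. Toluene gets the same two treatments: going from the gas phase to a conductor-like polarizable continuum model of toluene at B3LYP-D3(BJ)/def2-SVP, in electronic energy, moves the barrier, counted from the reactant at its lowest located minimum, by 0.6 kcal/mol, which counts as about the same, and going from the gas phase to the SMD (solvation model based on density) continuum model of toluene at B3LYP-D3(BJ)/def2-SVP, in electronic energy, moves the barrier, counted from the reactant at its lowest located minimum, by 0.5 kcal/mol, which counts as about the same.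

Where does the step lead? The path shows a reaction energy in electronic energy between the minima at the two ends of the path at B3LYP-D3(BJ)/def2-SVP in the gas phase that comes to -53.0 kcal/mol. It also shows a reaction energy in electronic energy between the minima at the two ends of the path at ωB97M-V/def2-TZVP//B3LYP-D3(BJ)/def2-SVP in the gas phase that comes to -47.7 kcal/mol. The step has a reaction energy in electronic energy between the separate, relaxed molecules of the two sides at ωB97M-V/def2-TZVP//B3LYP-D3(BJ)/def2-SVP in the gas phase that comes to -42.5 kcal/mol. The blind forecast of -42.0 kcal/mol for the reaction energy in electronic energy between the separate, relaxed molecules of the two sides at ωB97M-V/def2-TZVP//B3LYP-D3(BJ)/def2-SVP in the gas phase came out 0.5 kcal/mol too high, which counts as a hit.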